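The acetyl member, then the ethoxycarbonyl member: `CC(=O)C(C)(C)[c:6]1[n:2][s:1][c:9](=O)[o:7]1>>CC(=O)C(C)(C)[C:6]#[N+:2][S-:1].O=[C:9]=[O:7]` and `CCOC(=O)C(C)(C)[c:6]1[n:2][s:1][c:9](=O)[o:7]1>>CCOC(=O)C(C)(C)[C:6]#[N+:2][S-:1].O=[C:9]=[O:7]`.

Taken from left to right as drawn, the one reaction is a loss of carbon dioxide from a 1,3,4-oxathiazol-2-one to a nitrile sulfide and so is the other.

The single change between the two structures is one group: the acetyl member has an acetyl group where the ethoxycarbonyl member has an ethoxycarbonyl group, the methyl on that group's carbonyl carbon swapped for an ethoxy. Left-hand side, each member: one molecule, a five-membered ring with a carbonyl in it. Going round the ring: S1, N2, C6, O7, C9, back to S1, with the carbonyl oxygen on C9. Right-hand side, each member: two molecules, carbon dioxide and a nitrile sulfide. The bond changes are the same for both members. C6-O7 breaks and S1-C9 breaks, and with those two the ring is gone. C9 with its two oxygens, O7 among them, is the carbon dioxide. Right-hand side has no bond between atoms that were unbonded on the left. What it does have: C6-N2 drawn as a triple bond, C9-O7 drawn as a double bond, a formal positive charge on N2 and a formal negative charge on S1. Location of the changed group: it hangs on the carbon with the two methyl groups, and that carbon is bonded to C6. One carbon stands between the group and C6, in the ring compound and in the nitrile sulfide.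

One definition serves both members: right-hand side less left-hand side, taken between the separate, relaxed molecules of the two sides; only the kind of energy changes; level and medium stay B3LYP-D3(BJ)/def2-SVP and the gas phase; the four numbers rest on the structures optimised at B3LYP-D3(BJ)/def2-SVP, on which the harmonic frequencies are computed at the same level; which member has the lower, that is the more negative, reaction energy is said only for differences above 1.0 kcal/mol; the conditions behind a free energy are an ideal gas at 1 atm for each molecule, and 298.15 K; one molecule ends as two in both reactions: translation and rotation are gained at the cost of vibration, a gain of entropy that the free energy counts and the electronic energy does not.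

The acetyl member has a reaction energy of 16.4 kcal/mol in electronic energy, the ethoxycarbonyl member one of 17.7 kcal/mol; the two differ by 1.3 kcal/mol, with the acetyl member the lower.

In free energy the acetyl member shows a reaction energy of 1.6 kcal/mol, the ethoxycarbonyl member one of 3.4 kcal/mol: a difference of 1.8 kcal/mol, and the acetyl member lies lower.

The difference, the ethoxycarbonyl member's reaction energy less the acetyl member's, is itself a reaction energy: that of a formal exchange, the ethoxycarbonyl member's reaction run forwards and the acetyl member's run backwards.

The shifts from electronic energy to free energy are -14.8 kcal/mol (the acetyl member) and -14.3 kcal/mol (the ethoxycarbonyl member): the difference goes from +1.3 kcal/mol to +1.8 kcal/mol, a change of 0.5 kcal/mol.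

From 157 reactions of this class 189 pairs were formed and counted: signs aside, the median is 14.0 kcal/mol for a reaction energy's shift and 0.2 kcal/mol for a difference's change, and 0.5 kcal/mol bounds the change in eight pairs out of ten; of 50 pairs with a lower member in electronic energy, that member is still the lower in free energy in 43, the other one in none, and the call is too close in 7; this pair is part of that count.

Given a further pair from this class, the difference in free energy can be put equal to the one in electronic energy, a rule that is off by 0.5 kcal/mol or less eight times out of ten; the ranking is kept in 43 of 50 ranked pairs; the 0.2 kcal/mol of a difference compares with 14.0 kcal/mol for a reaction energy on its own: at least double; agreement between the two settings is counted; the accuracy of the harmonic treatment is a separate matter.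

Held against that rule, this pair's difference changes by 0.5 kcal/mol, within the rule's 0.5 kcal/mol; the ranking is the same both times: the acetyl member lies lower in electronic energy and in free energy.

How often such an estimate holds was counted on some computed cases of the class; for further cases it may hold less often.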